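Trust nothing that cannot be checked, and begin at the reactant end of the path with what is drawn: `CC/[CH:3]=[C:5](\Cl)[C:7](=[OH+])[CH:6]=[CH2:8]>>CC[C@@H:3]1[CH2:8][CH+:6][C:7](O)=[C:5]1Cl`. On the left stands an open chain, `[CH2:8]=[CH:6][C:7](=[OH+])/[C:5](Cl)=[CH:3]/CC`, and every claim about it can be tested by counting atoms. C7 sits in the middle of the chain and carries an oxygen with a hydrogen on it, and the positive formal charge stands on that oxygen. To one side of C7 lies C6, double-bonded to the terminal methylene carbon C8. To the other side lies C5, which bears the chlorine and is double-bonded to C3, and C3 bears the ethyl group. On the right the chain has closed, and the product holds a five-membered ring. Its members are C3, C8, C6, C7 and C5. The ethyl group stays outside the ring on C3, the chlorine stays on C5, C7 now bears a hydroxy group, and the positive formal charge stands on C6.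

The step drawn here, read from left to right, is a Nazarov cyclisation.

Compare the two drawings bond by bond. One bond forms, C8-C3. C8-C6 drops to a single bond, C5-C3 drops to a single bond, the bond from C7 to its oxygen drops to a single bond, and C5-C7 rises to a double bond. Those are the drawn facts; the energies and bond orders must come from the calculation. What follows is electronic energy at B3LYP-D3(BJ)/def2-SVP in the gas phase wherever nothing else is named, with each barrier counted from the minimum at the reactant end of the path. By bond order is meant the Wiberg bond order in the IAO basis. Along the path the bonds change in one stage.

Look at C8 and C3, the two atoms that have to meet. How far apart do they stand at this point, and at what energy? 4% into the stretch of the path in which the bonds change, the electronic energy at B3LYP-D3(BJ)/def2-SVP in the gas phase stands at 6.4 kcal/mol above the minimum at the reactant end of the path; C8-C3 is 2.68 Å long (bond order 0.09).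

Where does the transition state lie? The transition state comes at 50% of the stretch of the path in which the bonds change.

How high is that saddle point? The calculation gives a barrier in electronic energy above the minimum at the reactant end of the path at B3LYP-D3(BJ)/def2-SVP in the gas phase that comes to 14.1 kcal/mol. Beside it stands a barrier in electronic energy above the minimum at the reactant end of the path at ωB97M-V/def2-TZVP//B3LYP-D3(BJ)/def2-SVP in the gas phase that comes to 14.3 kcal/mol.

How far has the bond change come at the saddle point? Judged by how far the bond change has come at the transition state, 38% (under 40% early, over 60% late), the transition state is early; the per cent of the stretch says where it lies on the way, which is another measure.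

And the new bond C8-C3 alone: where on the stretch is the midpoint of its change? C8-C3 reaches half of its change at 57% of the stretch of the path in which the bonds change.

Return once more to C8 and C3. How long is C8-C3 at the next point, and where does the energy stand? 74% into the stretch of the path in which the bonds change, the electronic energy at B3LYP-D3(BJ)/def2-SVP in the gas phase stands at 6.3 kcal/mol above the minimum at the reactant end of the path; C8-C3 is 1.81 Å long (bond order 0.76).

The point at 74% of that stretch is not the path's end: its energy stands 15.5 kcal/mol above the minimum at the product end of the path. The calculation finds a reaction energy in electronic energy between the minima at the two ends of the path at B3LYP-D3(BJ)/def2-SVP in the gas phase that comes to -9.2 kcal/mol.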